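`C/[N+:1]([O-:4])=[CH:5]/C#N.C[C:2](C)=[N:7]C1CC1`

Let us put the one change on the board: the group on N7 of the imine. In one member that group is cyclopropyl, in the other trifluoromethyl, and every other atom stays as it is. Here is the cyclopropyl reaction as drawn, `C/[N+:1]([O-:4])=[CH:5]/C#N.C[C:2](C)=[N:7]C1CC1>>C[N:1]1[O:4][C:2](C)(C)[N:7](C2CC2)[C@H:5]1C#N`, and here is the trifluoromethyl imine that takes the place of its partner, `C[C:2](C)=[N:7]C(F)(F)F`.

Let us read the drawing. The dipole carries a methyl group on N1, a formal negative charge on O4 and a cyano group on C5. The imine has two methyl groups on C2, which is double-bonded to N7. Two bonds form, C5-N7 and O4-C2, and these close a five-membered ring. C5-N1 drops to a single bond, and N7-C2 drops to a single bond. The group we changed therefore sits directly on an atom that gains a bond.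

That leaves us some questions. What does the change do to the barrier? Does the bond at N7 respond, or the bond at C2, on the other end of the imine? How evenly do the two new bonds grow?

Before any energy goes on the board, note that the level is ωB97M-V/def2-TZVP//B3LYP-D3(BJ)/def2-SVP in the gas phase, the energies are given in electronic energy and a barrier is counted from the separated molecules, unless something else is named. In the calculation, from the cyclopropyl member to the trifluoromethyl member the barrier in electronic energy above the separated molecules at ωB97M-V/def2-TZVP//B3LYP-D3(BJ)/def2-SVP in the gas phase goes down by 2.8 kcal/mol, from 13.6 kcal/mol to 10.8 kcal/mol.

Now we look inside each transition state. At the cyclopropyl transition state the reacting atoms form a ring of five atoms, endo; at the trifluoromethyl transition state they form a ring of five atoms, endo. For the bonds, by bond order is meant the Wiberg bond order in the IAO basis, at B3LYP-D3(BJ)/def2-SVP.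

We start at N7, the atom that carries the group. How far has C5-N7 come in each member? The share of its change in bond order that C5-N7 has made at the transition state of the cyclopropyl member, 44%, and that at the transition state of the trifluoromethyl member, 41%, are about the same. Now we cross to C2, at the other end of the imine. How far has O4-C2 come? The share of its change in bond order that O4-C2 has made at the transition state of the trifluoromethyl member, 54%, is larger than that at the transition state of the cyclopropyl member, 39%. And the pair as a whole? The two forming bonds have made 42% of their change in bond order on average at the transition state of the cyclopropyl member, and the two forming bonds have made 47% of their change in bond order on average at the transition state of the trifluoromethyl member.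

How evenly do the two bonds change? The calculation answers with a single number for each member, and the synchronicity at the transition state of the cyclopropyl member, 0.94, is larger than that at the transition state of the trifluoromethyl member, 0.86. Where on the path do we stand? The transition state is central in both members.

Let us go on to the end of the step, the rings `CN1OC(C)(C)N(C2CC2)[C@H]1C#N` and `CN1OC(C)(C)N(C(F)(F)F)[C@H]1C#N`. For these two products, the reaction energy in electronic energy between the separate, relaxed molecules of the two sides at ωB97M-V/def2-TZVP//B3LYP-D3(BJ)/def2-SVP in the gas phase for the trifluoromethyl member, -24.3 kcal/mol, is higher than that for the cyclopropyl member, -26.7 kcal/mol.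

Back at the two barriers, we have a further pair of values, and the barrier in electronic energy above the separated molecules at B3LYP-D3(BJ)/def2-SVP in the gas phase for the trifluoromethyl member, 7.2 kcal/mol, is lower than that for the cyclopropyl member, 10.9 kcal/mol.

Does the progress of O4-C2 go along with the barrier here?

In this pair the lower barrier in electronic energy above the separated molecules at ωB97M-V/def2-TZVP//B3LYP-D3(BJ)/def2-SVP in the gas phase goes with the larger share of its change in bond order that O4-C2 has made at the transition state.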